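`O=[C:4]=[CH:5]Br.COC[CH:8]=[O:7]`

Bromine and one hydrogen sit on C5 of the ketene `O=[C:4]=[CH:5]Br`, next to the ketene carbon C4, and a methoxymethyl group and one hydrogen sit on C8 of the aldehyde `COC[CH:8]=[O:7]`, whose carbonyl oxygen is O7. The product side holds the single molecule `COC[C@H:8]1[C@@H:5](Br)[C:4](=O)[O:7]1`. As drawn, from left to right, this step is a [2+2] cycloaddition of a ketene with a carbonyl compound to a beta-lactone. Two new bonds join the two molecules: C5-C8 forms between the bromine-bearing carbon and the aldehyde carbon, and C4-O7 forms between the ketene carbon and the aldehyde oxygen. No drawn bond breaks. C5-C4 drops to a single bond, and C8-O7 drops to a single bond. The new ring has four members, in the order C4, C5, C8, O7, and C4 is its carbonyl carbon. C5 and C8 each become stereocentres, drawn with a defined configuration. Each reaction energy is taken between the separate, relaxed molecules of the two sides; both levels are run on one set of geometries, from B3LYP-D3(BJ)/def2-SVP; all energies are electronic energies in the gas phase. This step's reaction energy is -32.0 kcal/mol at B3LYP/def2-SVP and -37.2 kcal/mol at B3LYP-D3(BJ)/def2-SVP: a shift of -5.2 kcal/mol. For this class (383 counted steps), the same change of level shifts the reaction energy by -5.6 kcal/mol in the median, by -7.2 kcal/mol to -4.3 kcal/mol in eight of ten; this step, one of those counted, lies inside that span. On a further step of the class, its reaction energy at B3LYP/def2-SVP less 5.6 kcal/mol stands for the one at B3LYP-D3(BJ)/def2-SVP, allowing 1.6 kcal/mol, as far as that span reaches from the median; it is the shift's spread that the margin measures: how near either level comes to the true value is another matter. Worked on this step, -32.0 kcal/mol less 5.6 kcal/mol makes -37.6 kcal/mol, against -37.2 kcal/mol at B3LYP-D3(BJ)/def2-SVP, a gap of 0.4 kcal/mol, inside the margin.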